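Start with the drawing, class, and read it before you think about any energy: `O=C1CC[N+:5](=[CH2:2])[N-:1]1.N#CC[CH:8]=[CH2:7]>>N#CC[C@@H:8]1[CH2:2][N:5]2CCC(=O)[N:1]2[CH2:7]1`. The dipole is `[CH2:2]=[N+:5]1CCC(=O)[N-:1]1`. C2 is its methylene end, drawn double-bonded to N5, and N1 is the anionic nitrogen. The alkene is `[CH2:7]=[CH:8]CC#N`, with C7 as the terminal methylene and C8 as the carbon that carries the group. What must happen? C2-C8 forms and N1-C7 forms, closing a new ring through C8, C2, N5, N1 and C7. In the drawn product C2-N5 drops to a single bond and C8-C7 drops to a single bond.

What is changed between the two members? Only the group on C8, an atom that gains a bond. In the cyanomethyl member a methylene stands between C8 and the cyano group. The methyl member has `[CH2:7]=[CH:8]C`, with a plain methyl group on C8.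

What would you expect from the structures alone? The forecaster reasoned that the dipole would act as the electron donor. It thought the alkene's ability to accept electrons should set the barrier. A methyl group should make the double bond a slightly worse acceptor. The cyano group should pull inductively through the methylene and make the double bond a better one. The forecaster expected the cyanomethyl member to have the lower barrier and it guessed how wide the gap would be.

The setting, unless another is named: electronic energy, ωB97M-V/def2-TZVP//B3LYP-D3(BJ)/def2-SVP, the gas phase, with a barrier measured from the separated molecules. The members are compared by their endo transition states, and the exo ones are left out. First the ranking of the two members: the blind forecast that the cyanomethyl member would have the lower barrier holds: the barrier in electronic energy above the separated molecules at ωB97M-V/def2-TZVP//B3LYP-D3(BJ)/def2-SVP in the gas phase for the cyanomethyl member, 9.9 kcal/mol, is lower than that for the methyl member, 12.6 kcal/mol. The blind forecast of 1.5 kcal/mol for the gap by which the cyanomethyl member would lie below the other, both barriers taken in electronic energy above the separated molecules at ωB97M-V/def2-TZVP//B3LYP-D3(BJ)/def2-SVP in the gas phase, came out 1.2 kcal/mol too small, which counts as a hit. With the cyanomethyl group on C8, the barrier in electronic energy above the separated molecules at ωB97M-V/def2-TZVP//B3LYP-D3(BJ)/def2-SVP in the gas phase of the cyanomethyl member lies 2.7 kcal/mol below that of the methyl member.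

Now you look at the two transition states. Bond orders are Wiberg bond orders in the IAO basis and charges are IAO charges, at B3LYP-D3(BJ)/def2-SVP. Where on the path do they stand? The transition state is early in both members. And the bonds and atoms at the reacting centres? The two members are about the same in the mean share of their change in bond order that the two forming bonds have made, the charge on C2, the charge on N1 and the charge on C7, all at the transition state.

What about C8, the atom that carries the group? The cyanomethyl member shows -0.18 e on C8 at the transition state of the cyanomethyl member, and the methyl member shows -0.16 e on C8 at the transition state of the methyl member.

How evenly do C2-C8 and N1-C7 form? The synchronicity at the transition state of the methyl member, 0.87, is smaller than that at the transition state of the cyanomethyl member, 0.93.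

Where does the step end? The reaction energy in electronic energy between the separate, relaxed molecules of the two sides at ωB97M-V/def2-TZVP//B3LYP-D3(BJ)/def2-SVP in the gas phase for the methyl member, -44.5 kcal/mol, and that for the cyanomethyl member, -44.9 kcal/mol, are about the same.

Set one last pair beside the gap you have already seen: the barrier in electronic energy above the separated molecules at B3LYP-D3(BJ)/def2-SVP in the gas phase for the methyl member, 7.9 kcal/mol, is higher than that for the cyanomethyl member, 5.3 kcal/mol.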